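`[RhH:1]<-1(<-[C-]#[O+])(<-[C-:4]#[O+])(<-[P](C2CCCCC2)(C2CCCCC2)C2CCCCC2)<-[CH:3](=[CH2:5]1)CNC(=S)N/N=C1\CCc2c1cc(OC)c(c2)OC`

The organic partner is a terminal alkene, held side-on to Rh1 through C3 and C5. C3 also carries a methylene that leads through a thiourea to a hydrazone, and the hydrazone carbon belongs to a carbocycle fused to an aromatic ring with methoxy groups. Here is the whole step. `[RhH:1]<-1(<-[C-]#[O+])(<-[C-:4]#[O+])(<-[P](C2CCCCC2)(C2CCCCC2)C2CCCCC2)<-[CH:3](=[CH2:5]1)CNC(=S)N/N=C1\CCc2c1cc(OC)c(c2)OC>>[Rh:1](<-[C-]#[O+])(<-[P](C1CCCCC1)(C1CCCCC1)C1CCCCC1)(<-[C-:4]#[O+])[C@H:3]([CH3:5])CNC(=S)N/N=C1/c2c(CC1)cc(c(c2)OC)OC` The hydride H1 sits on the metal beside that alkene. The step is a hydride shift from rhodium to the end carbon of a bound alkene. Reading the labels, in the drawing C5-H1 forms while Rh1-H1 and Rh1-C5 break. The rest of the shell around Rh1 reads straight off the drawing. The ligands of Rh1 at the start include tricyclohexylphosphine and two carbon monoxide ligands. The alkene starts turned across the bond from Rh1 to H1 and must line up on the way. Both energies and geometries were obtained with OrbMol v2 (a neural network potential).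

The forecast came first, and it was blind: it saw a note on the starting form, the drawing and the kind of step, and no number. The forecaster read the metal as an electron-saturated centre and charged part of the barrier to the turn of the alkene, which lost back-donation from rhodium that the carbonyls already competed for. Hydride transfer on rhodium struck the forecaster as easy, since the spherical orbital of the hydrogen keeps bonding as it moves, and it settled on a modest barrier. Putting the metal on substituted C3, beside the large phosphine, added a little steric cost, while the remote, unbound thiourea was set aside. The forecaster pictured the product as an unsaturated secondary alkyl, perhaps helped by a weak agostic contact. It weighed the strong new carbon-hydrogen bond against the lost alkene hold and the crowded alkyl bond, and it called the step slightly downhill. For the saddle it imagined an early to central, tight ring of atoms, with the bond from the metal to the hydrogen only a little stretched and the new bond still long, the hydrogen mostly on the metal.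

Now the calculation, taken atom by atom, beginning with the bond the hydrogen leaves. Rh1-H1 moves from 1.55 Å in the first minimum to 1.61 Å at the transition state. The guess for Rh1-H1 at the saddle, 1.66 Å, lay 0.05 Å too long. Next comes the bond it enters. C5-H1 is 1.57 Å in the transition state and 1.09 Å in the second minimum. The guess for C5-H1 at the transition state, 1.72 Å, lay 0.15 Å too long. Then the carbon frame and the metal contacts around that hydrogen. At the transition state Rh1-C5 comes to 2.24 Å, and Rh1-C3 measures 2.14 Å at the saddle. C3-C5 passes from 1.39 Å through 1.43 Å in the transition structure to 1.53 Å. Two angles sketch the saddle: the angle C3-Rh1-H1 is 76° in the transition structure, and the angle Rh1-H1-C5 is 90° at the saddle point. One carbonyl carries a label in the drawing, and I tracked it too. Rh1-C4 is 1.93 Å in the first minimum and 1.97 Å at the saddle point.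

Energies come last, and they need a word on method. OrbMol v2 approximates ωB97M-V/def2-TZVPD; a small network taught at this level on like steps corrected the electronic energies. My notes put every value on one footing. The scale is gas-phase electronic energy, from the starting form. Climbing to the transition state takes a 15.4 kcal/mol barrier. The barrier is that of a single starting conformer. The guess for the barrier, 11.5 kcal/mol, proved 3.9 kcal/mol too low. Counted from the start, the final form is 5.7 kcal/mol lower. For the end minus the start the forecast stood at -3.0 kcal/mol, 2.7 kcal/mol too high. Caveats for the margin follow. Only this step of the cycle was calculated. Forms with the ligands rearranged were not computed. Zero-point energy is missing from the electronic energies, while a hydrogen moves in this step.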